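The imine `C/[N:1]=[CH:7]/C1CC1` carries a cyclopropyl group on C7 and a methyl group on N1. The diene `[CH2:4]=[CH:9][CH:6]=[CH2:3]` ends in two methylene carbons, C3 and C4, with C6 and C9 between them. In the diene `[CH2:3]=[CH:6]/[CH:9]=[CH:4]/OC`, C3 is still a methylene end, while C4 bears a methoxy group in place of one hydrogen. C4 is an atom that gains a bond, and the varied group stands directly on it. The hydrogen member is drawn as `[CH2:4]=[CH:9][CH:6]=[CH2:3].C/[N:1]=[CH:7]/C1CC1>>C[N:1]1[CH2:3][CH:6]=[CH:9][CH2:4][C@@H:7]1C1CC1`, and the methoxy member as `CO/[CH:4]=[CH:9]/[CH:6]=[CH2:3].C/[N:1]=[CH:7]/C1CC1>>CO[C@@H:4]1[CH:9]=[CH:6][CH2:3][N:1](C)[C@H:7]1C1CC1`. In each, two bonds form, C4-C7 and C3-N1, and a ring of six atoms closes. C4-C9 and C6-C3 drop to a single bond, C9-C6 rises to a double bond, and C7-N1 drops to a single bond.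

The forecaster reasoned that the oxygen on C4 would lift the filled orbital of the diene and, mistakenly, that it would concentrate that orbital's amplitude on C4; such a donor in fact makes the amplitude larger at the far end, C3. On that mistaken premise, the forecaster thought that C4 would suit the electrophilic carbon C7 and that C4-C7 would develop with less cost. The forecaster concluded that this orbital gain would outweigh any price paid by the oxygen. The forecaster expected the methoxy member to have the lower barrier, by a gap it also estimated.

Unless something else is named, barriers are counted from the separated molecules and given in electronic energy, in the gas phase, at ωB97M-V/def2-TZVP//B3LYP-D3(BJ)/def2-SVP. The blind forecast that the methoxy member would have the lower barrier does not hold: the barrier in electronic energy above the separated molecules at ωB97M-V/def2-TZVP//B3LYP-D3(BJ)/def2-SVP in the gas phase for the methoxy member, 27.3 kcal/mol, is higher than that for the hydrogen member, 25.2 kcal/mol. The blind forecast of 3.0 kcal/mol for the gap by which the methoxy member would lie below the other, both barriers taken in electronic energy above the separated molecules at ωB97M-V/def2-TZVP//B3LYP-D3(BJ)/def2-SVP in the gas phase, came out 5.1 kcal/mol too large. In the calculation, the barrier in electronic energy above the separated molecules at ωB97M-V/def2-TZVP//B3LYP-D3(BJ)/def2-SVP in the gas phase of the methoxy member lies 2.1 kcal/mol above that of the hydrogen member. For comparison, the barrier in electronic energy above the separated molecules at B3LYP-D3(BJ)/def2-SVP in the gas phase for the methoxy member, 21.3 kcal/mol, is higher than that for the hydrogen member, 19.1 kcal/mol.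

The substituted carbon C4 forms C4-C7 in both members, and this is the bond to look at now. At the transition states, C4-C7 at the transition state of the hydrogen member, 2.65 Å, is longer than that bond at the transition state of the methoxy member, 2.34 Å. How far that bond has come needs a measure: the bond orders are of Wiberg's kind, in the IAO basis, at B3LYP-D3(BJ)/def2-SVP. The share of its change in bond order that C4-C7 has made at the transition state of the hydrogen member, 22%, is smaller than that at the transition state of the methoxy member, 31%. The methylene end C3 pairs with the imine nitrogen in C3-N1, the bond to examine next. Here C3-N1 at the transition state of the hydrogen member, 1.82 Å, is shorter than that bond at the transition state of the methoxy member, 1.90 Å. In terms of bond order, the share of its change in bond order that C3-N1 has made at the transition state of the hydrogen member, 55%, and that at the transition state of the methoxy member, 52%, are about the same.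

Within each member, the two forming bonds can be set against one another. C3-N1 is further along than C4-C7 at the transition state of the hydrogen member, and C3-N1 is further along than C4-C7 at the transition state of the methoxy member. As for the place of each saddle point on the path, the transition state of the hydrogen member is early, and the transition state of the methoxy member is central.

The step ends at the ring products `CN1CC=CC[C@@H]1C1CC1` and `CO[C@@H]1C=CCN(C)[C@H]1C1CC1`. The reaction energy in electronic energy between the separate, relaxed molecules of the two sides at ωB97M-V/def2-TZVP//B3LYP-D3(BJ)/def2-SVP in the gas phase for the hydrogen member, -32.5 kcal/mol, is lower than that for the methoxy member, -25.4 kcal/mol.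

Does the C3-N1 distance at the transition state go along with the barrier here?

In this pair the lower barrier in electronic energy above the separated molecules at ωB97M-V/def2-TZVP//B3LYP-D3(BJ)/def2-SVP in the gas phase goes with the shorter C3-N1 distance at the transition state.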